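Which groups sit on or next to the reacting atoms in `C/[CH:5]=[C:6](/C)[NH:1][CH:3](N)[CH3:4]>>C[CH:5](/[C:6](C)=[NH+:1]/[CH-:3]N)[CH3:4]`? The reactant is a neutral open chain. C3 bears an amino group, a hydrogen and the methyl carbon C4, and it is joined to N1, which bears one hydrogen. On the other side of N1 stands C6, which bears a methyl group and is double-bonded to C5. C5 bears a methyl group and a hydrogen.

Sorted by what happens to the bonds, this step stands with steps that start from one molecule, from a public data set, recomputed at one level, in which likewise a carbon-carbon bond forms, a carbon-carbon bond breaks, a carbon-nitrogen single bond becomes a double bond and a carbon-carbon double bond becomes a single bond. The sorting looks at the changing bonds and at which of them share an atom, at nothing beyond in the molecule; the members hold up to 9 non-hydrogen atoms.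

How are the five labelled atoms linked? C3, N1, C6 and C5 form a chain of four atoms, with C3 at one end and C5 at the other. C4 hangs on C3, at the end that bears the amino group.

Which bonds change along this chain? C3-C4 breaks. C4-C5 forms, a new carbon-carbon bond at the far end of the chain, and C4 is bonded to C5 in the product as a methyl group. C6-C5 drops to a single bond.

What is new in the product? C5 now bears two methyl groups and a hydrogen, an isopropyl group on C6. C6 is drawn doubly bonded to N1, which carries a formal positive charge. C3, left with its amino group and a hydrogen, carries a formal negative charge.

The two barriers told here count from the minimum at the reactant end of the path; in this class one molecule passes through the saddle point; all at B3LYP-D3(BJ)/def2-SVP, geometries and harmonic frequencies too, as an ideal gas at 298.15 K and 1 atm. To reach a free energy of activation the electronic barrier is corrected for zero-point energy, for thermal enthalpy and, through minus the temperature times its change, for entropy. The electronic barrier of this step, 89.2 kcal/mol, becomes 85.6 kcal/mol in free energy: the correction amounts to -3.6 kcal/mol. Among 36 steps of this class the correction runs from -3.8 kcal/mol to -0.8 kcal/mol in four cases of five, with -2.3 kcal/mol as its median; the step told here lies inside that range. On a further step of the class take 2.3 kcal/mol off the electronic barrier and keep a margin of 1.5 kcal/mol: that held in at least four of five counted steps. Checked on this step itself: 86.9 kcal/mol from the rule, 85.6 kcal/mol from the calculation, a distance of 1.3 kcal/mol, inside the margin.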